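The bonds to be made in `CS(=O)(=O)[N:3]=[N+:4]=[N-:2].C[C:8]([N+](=O)[O-])=[CH2:9]>>CS(=O)(=O)[N:3]1[N:4]=[N:2][CH2:9][C@:8]1(C)[N+](=O)[O-]` are N3-C8 and N2-C9. Both join a nitrogen of the azide `CS(=O)(=O)[N:3]=[N+:4]=[N-:2]` to a carbon of the alkene `[CH2:9]=[C:8](C)[N+](=O)[O-]`. N2 is the terminal nitrogen of the azide, N3 is the nitrogen that carries the methanesulfonyl group, and N4 stands between them with a formal positive charge. In the alkene, C9 is the methylene end, and C8 carries the methyl group and the nitro group. The drawing therefore puts N3 on the substituted carbon C8 and N2 on the methylene carbon C9. N3-N4 drops to a single bond, and C8-C9 drops to a single bond. The formal charges on N4 and N2 are absent from the drawn product. That product, `C[C@:8]1([N+](=O)[O-])[CH2:9][N:2]=[N:4][N:3]1S(C)(=O)=O`, is a five-membered ring of three nitrogens and two carbons, with the methanesulfonyl group on N3 and the methyl and nitro groups on C8.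

The step drawn here, read from left to right, is a 1,3-dipolar cycloaddition of an azide to an alkene. The path runs in one stage. Three matters stay open: where the transition state lies on the path, how high the barrier is, and how much energy separates the two ends of the path. The setting, unless another is named: electronic energy, B3LYP-D3(BJ)/def2-SVP, the gas phase, with a barrier measured from the complex of the two partners. Bond orders are Wiberg bond orders in the IAO basis.

Where does the transition state lie? The transition state comes at 45% of the stretch of the path in which the bonds change. What are the lengths and bond orders of N3-C8 and N2-C9 at that point? At 45% of the stretch of the path in which the bonds change, the electronic energy at B3LYP-D3(BJ)/def2-SVP in the gas phase is 22.8 kcal/mol above the complex of the two partners, with N3-C8 at 2.15 Å (bond order 0.30), N2-C9 at 1.99 Å (0.46). How far have the bond changes come there? Judged by how far the bond changes have come at the transition state, 38% on average (under 40% early, over 60% late), the transition state is early; the per cent of the stretch says where it lies on the way, which is another measure. How high is the climb to this saddle point? In the calculation, the climb comes out as a barrier that comes to 22.8 kcal/mol above the complex of the two partners, in electronic energy at B3LYP-D3(BJ)/def2-SVP in the gas phase. On those geometries, a second method gives a barrier that comes to 27.3 kcal/mol above the complex of the two partners, in electronic energy at ωB97M-V/def2-TZVP//B3LYP-D3(BJ)/def2-SVP in the gas phase.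

Where do N3-C8 and N2-C9 stand at the final point followed on this stretch? At 99% of the stretch of the path in which the bonds change, the electronic energy at B3LYP-D3(BJ)/def2-SVP in the gas phase is 5.2 kcal/mol below the complex of the two partners, with N3-C8 at 1.57 Å (bond order 0.90), N2-C9 at 1.48 Å (0.99). The point at 99% of that stretch is not the path's end: its energy stands 12.7 kcal/mol above the minimum at the product end of the path. The calculation finds a reaction energy that comes to -17.9 kcal/mol between the minima at the two ends of the path, in electronic energy at B3LYP-D3(BJ)/def2-SVP in the gas phase.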